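`FC(F)(F)[C:1]([CH:2]=[CH2:8])=[CH2:3].FC(F)[CH:4]=[O:9]`

What does one group on C1 of a diene, bromo in one case and trifluoromethyl in the other, do to the barrier and to the transition state of its addition to an aldehyde? The trifluoromethyl member is drawn as `FC(F)(F)[C:1]([CH:2]=[CH2:8])=[CH2:3].FC(F)[CH:4]=[O:9]>>FC(F)[C@@H:4]1[CH2:8][CH:2]=[C:1](C(F)(F)F)[CH2:3][O:9]1`, and the bromo member as `Br[C:1]([CH:2]=[CH2:8])=[CH2:3].FC(F)[CH:4]=[O:9]>>FC(F)[C@@H:4]1[CH2:8][CH:2]=[C:1](Br)[CH2:3][O:9]1`. The aldehyde is the same in both, a carbonyl compound carrying a difluoromethyl group, and the dienes differ in the group on C1 and in nothing else.

Two bonds form, C8-C4 and C3-O9, and they close a ring of six atoms: C4, C8, C2, C1, C3 and O9. C4-O9 drops to a single bond. C1-C3 drops to a single bond, C8-C2 drops to a single bond, and C2-C1 rises to a double bond. The varied group stands on C1, an atom that takes part in neither new bond. C1 is joined directly to C3, one end of C3-O9. C8, an end of the other new bond, lies beyond C2.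

Does this change reach the barrier, and by how much? Does it reach the neighbouring C3-O9 and the remote C8-C4 alike?

Throughout this discussion, unless something else is named, an energy here is an electronic energy at ωB97M-V/def2-TZVP on geometries from B3LYP-D3(BJ)/def2-SVP in the gas phase and a barrier is counted from the separated molecules. In the calculation, going from the bromo member to the trifluoromethyl member lowers the barrier in electronic energy above the separated molecules at ωB97M-V/def2-TZVP//B3LYP-D3(BJ)/def2-SVP in the gas phase by 2.4 kcal/mol, from 21.3 kcal/mol to 18.9 kcal/mol.

Now the two transition states. In each member the reacting atoms form a ring of six atoms, and each is exo, with difluoromethyl as the reference group. The bond beside the varied group comes up for inspection: how long is C3-O9 in each member, and what charges sit on C3 and O9? Then C8-C4, at the other end of the diene: what are its length and the charges on C8 and C4? Bond orders are Wiberg bond orders in the IAO basis and charges are IAO charges, at B3LYP-D3(BJ)/def2-SVP. On these six points, the two members are about the same in the C8-C4 distance, the C3-O9 distance, the charge on C8, the charge on C3, the charge on C4 and the charge on O9, all at the transition state. As to the place of the saddle point on the path, the transition state is early in both members.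

Beyond the saddle point lies the product, `FC(F)[C@@H]1CC=C(C(F)(F)F)CO1` for the trifluoromethyl member and `FC(F)[C@@H]1CC=C(Br)CO1` for the bromo member. For the whole step, the reaction energy in electronic energy between the separate, relaxed molecules of the two sides at ωB97M-V/def2-TZVP//B3LYP-D3(BJ)/def2-SVP in the gas phase for the trifluoromethyl member, -35.8 kcal/mol, is lower than that for the bromo member, -34.6 kcal/mol.

And how far does the gap between the barriers depend on the method? With the method used for the geometries themselves, the barrier in electronic energy above the separated molecules at B3LYP-D3(BJ)/def2-SVP in the gas phase for the bromo member, 14.4 kcal/mol, is higher than that for the trifluoromethyl member, 12.4 kcal/mol.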